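`Br/[CH:8]=[CH:2]/[CH:6]=[CH2:4].NC(=O)[CH:1]=[CH2:5]`

Six carbon atoms make up the ring in which the bonds change at the saddle point: C4, C6, C2 and C8 of the diene `C=C/C=C/Br`, and C1 and C5 of the alkene `C=CC(N)=O`. The labelled reaction is `Br/[CH:8]=[CH:2]/[CH:6]=[CH2:4].NC(=O)[CH:1]=[CH2:5]>>NC(=O)[C@H:1]1[CH2:4][CH:6]=[CH:2][C@@H:8](Br)[CH2:5]1`. The diene carries bromine on C8 and ends in a methylene group at C4. The alkene carries the amide group on C1 and ends in a methylene group at C5. In the drawn structures C4-C1 forms and C8-C5 forms, which gives the cyclohexene `NC(=O)[C@H:1]1[CH2:4][CH:6]=[CH:2][C@@H:8](Br)[CH2:5]1`. Within the diene, C4-C6 drops to a single bond and C2-C8 drops to a single bond, while C6-C2 rises to a double bond. In the alkene, C1-C5 drops to a single bond. The saddle point located for this step has the diene s-cis and is the endo one.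

The structures say which bonds change; they are silent on the height of the barrier. How high is it, and how far does the value depend on the level at which the energy is evaluated? The saddle point and the minima on both sides were optimised at one level only, and every other level enters as a single point on those geometries. As to conventions, what follows is electronic energy at B3LYP-D3(BJ)/def2-SVP in the gas phase wherever nothing else is named, with each barrier counted from the separated molecules.

The geometry's own level yields a barrier in electronic energy above the separated molecules at B3LYP-D3(BJ)/def2-SVP in the gas phase that comes to 11.3 kcal/mol. The accompanying energy balance is a -47.6 kcal/mol reaction energy in electronic energy between the separate, relaxed molecules of the two sides at B3LYP-D3(BJ)/def2-SVP in the gas phase.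

What does the dispersion term contribute to this number? In the calculation, at B3LYP-D3(BJ)/def2-SVP, in electronic energy, the D3(BJ) dispersion term lowers the barrier, counted from the separated molecules, by 10.5 kcal/mol. The next level to consider gives a barrier in electronic energy above the separated molecules at B3LYP/def2-SVP//B3LYP-D3(BJ)/def2-SVP in the gas phase that comes to 21.8 kcal/mol. With the other basis set of this kind the result is a barrier in electronic energy above the separated molecules at B3LYP/6-31G(d)//B3LYP-D3(BJ)/def2-SVP in the gas phase that comes to 21.7 kcal/mol, and going from B3LYP-D3(BJ)/def2-SVP to B3LYP/6-31G(d)//B3LYP-D3(BJ)/def2-SVP, in electronic energy in the gas phase, raises the barrier, counted from the separated molecules, by 10.3 kcal/mol.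

Next come the three levels with the triple-zeta basis set. Keeping the dispersion term, one obtains a barrier in electronic energy above the separated molecules at B3LYP-D3(BJ)/def2-TZVP//B3LYP-D3(BJ)/def2-SVP in the gas phase that comes to 15.1 kcal/mol; here going from B3LYP-D3(BJ)/def2-SVP to B3LYP-D3(BJ)/def2-TZVP//B3LYP-D3(BJ)/def2-SVP, in electronic energy in the gas phase, raises the barrier, counted from the separated molecules, by 3.8 kcal/mol. Its reaction energy appears as a -39.6 kcal/mol reaction energy in electronic energy between the separate, relaxed molecules of the two sides at B3LYP-D3(BJ)/def2-TZVP//B3LYP-D3(BJ)/def2-SVP in the gas phase.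

For the second of the three, going from B3LYP-D3(BJ)/def2-SVP to M06-2X/def2-TZVP//B3LYP-D3(BJ)/def2-SVP, in electronic energy in the gas phase, raises the barrier, counted from the separated molecules, by 5.4 kcal/mol. For the third, going from B3LYP-D3(BJ)/def2-SVP to ωB97M-V/def2-TZVP//B3LYP-D3(BJ)/def2-SVP, in electronic energy in the gas phase, raises the barrier, counted from the separated molecules, by 6.3 kcal/mol.

What is shown concerns these levels and this one saddle point, in electronic energy alone. Their reaction energies complete the account: the second of the three has a -45.1 kcal/mol reaction energy in electronic energy between the separate, relaxed molecules of the two sides at M06-2X/def2-TZVP//B3LYP-D3(BJ)/def2-SVP in the gas phase, and the third has a -47.0 kcal/mol reaction energy in electronic energy between the separate, relaxed molecules of the two sides at ωB97M-V/def2-TZVP//B3LYP-D3(BJ)/def2-SVP in the gas phase.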